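Student: What happens along the path of `FC(F)(F)[C:3]1=[C:5](c2cccnc2)[CH2:7][N:1]=[N:8][CH2:6]1>>FC(F)(F)[C:3]([C:5](c1cccnc1)=[CH2:7])=[CH2:6].[N:1]#[N:8]`, and how high is the barrier?

Tutor: Let us begin with what the drawing shows. The ring has six members: N1, N8, C6, C3, C5 and C7. N1 and N8 are joined by a double bond, and each nitrogen holds one methylene carbon, N1 holding C7 and N8 holding C6. Next to those methylene carbons stand the two carbons of the ring's carbon-carbon double bond. C5, beside C7, carries the pyridyl ring, and C3, beside C6, carries the trifluoromethyl group.

The drawing also tells us which bonds change. C7-N1 and C6-N8 break, N1 and N8 leave as dinitrogen with N1-N8 rising to a triple bond, C7-C5 and C3-C6 rise to double bonds, and C5-C3 drops to a single bond. As drawn, from left to right, this step is a retro-Diels-Alder loss of dinitrogen from a 3,6-dihydropyridazine to a diene.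

Now consider what a forecaster reasoned from these structures alone. The forecaster assumed that the pyridyl ring on C5 should support the character developing at C7 by conjugation (probably a mistake, as an allylic radical or charge at C7 would spread to C3, not into the pyridyl ring), and that the trifluoromethyl group on C3 should do that far less for C6. The forecaster expected C7-N1 to stretch ahead of C6-N8 for that reason. The forecaster pictured one continuous stage and a central transition state, with a geometry roughly midway. The forecaster judged the barrier from the conjugating pyridyl ring and the driving force of forming dinitrogen.

Now walk along the path. Barriers are counted from the minimum at the reactant end of the path; unless something else is named they are given in electronic energy, in the gas phase, at B3LYP-D3(BJ)/def2-SVP. Bond orders are Wiberg bond orders in the IAO basis.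

Take C7-N1 and C6-N8 as the bonds to watch. 4% into the stretch of the path in which the bonds change, the electronic energy at B3LYP-D3(BJ)/def2-SVP in the gas phase stands at 3.6 kcal/mol above the minimum at the reactant end of the path; C7-N1 is 1.59 Å long (bond order 0.88), C6-N8 is 1.60 Å long (0.87).

Where does the transition state lie? The transition state lies at 29% of the stretch of the path in which the bonds change. The blind forecast that the transition state would be central holds: the two breaking bonds have made 40% of their change in bond order at the transition state, on average: by that measure (under 40% early, over 60% late) it is central; where it lies on the way, in per cent of the stretch, is another measure.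

How high is that saddle point? The calculation finds a barrier of 13.0 kcal/mol in electronic energy above the minimum at the reactant end of the path at ωB97M-V/def2-TZVP//B3LYP-D3(BJ)/def2-SVP in the gas phase. The path itself has a barrier of 10.6 kcal/mol in electronic energy above the minimum at the reactant end of the path at B3LYP-D3(BJ)/def2-SVP in the gas phase. The blind forecast of 33.0 kcal/mol for the barrier in electronic energy above the minimum at the reactant end of the path at B3LYP-D3(BJ)/def2-SVP in the gas phase came out 22.4 kcal/mol too high.

In what sequence do C7-N1 and C6-N8 change? The blind forecast that C7-N1 would change before C6-N8 along the path does not hold: along the path C6-N8 and C7-N1 change together. C7-N1 reaches half of its change at 35% of the stretch of the path in which the bonds change, and C6-N8 reaches half of its change at 35% of that stretch. C6-N8 and C7-N1 are about equally far along at the transition state. As for the shape of the path, the blind forecast that the path would run in one stage holds: along the path the bonds change in one stage.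

Now C7-N1 and C6-N8 once more, near the close of the stretch. 97% into the stretch of the path in which the bonds change, the electronic energy at B3LYP-D3(BJ)/def2-SVP in the gas phase stands at 18.8 kcal/mol below the minimum at the reactant end of the path; C7-N1 is 2.51 Å long (bond order 0.05), C6-N8 is 2.50 Å long (0.05). The point at 97% of that stretch is not the path's end: its energy stands 12.7 kcal/mol above the minimum at the product end of the path. The calculation gives a -31.5 kcal/mol reaction energy in electronic energy between the minima at the two ends of the path at B3LYP-D3(BJ)/def2-SVP in the gas phase. This step's reaction energy is better taken from ωB97M-V/def2-TZVP, which on the same geometries gives -37.3 kcal/mol.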